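`C[C:3]1=[CH:2]C[CH:6]=[CH:1]1.CC(=O)OC[CH:9]=[O:4]`

What happens to this cycloaddition when the methyl group on C3 is swapped for a chlorine?

Start with the drawing. The methyl member is `C[C:3]1=[CH:2]C[CH:6]=[CH:1]1.CC(=O)OC[CH:9]=[O:4]>>CC(=O)OC[C@@H:9]1[C@@H:6]2C[C@@H:2]([C:3](C)=[CH:1]2)[O:4]1`, and the chloro member has the diene `Cl[C:3]1=[CH:2]C[CH:6]=[CH:1]1` in place of the methyl diene, with the same aldehyde. Each diene is a five-membered ring that carries its group on C3. C3 gains no new bond of its own, but it is joined to C2, and C2 is one of the two diene ends that react. The changed group therefore stands next to a reacting atom. C2-O4 forms at that end, and C6-C9 forms at the other end, where the acetoxymethyl group sits on C9. On the product side, C1-C3 rises to a double bond, C3-C2 and C6-C1 each drop to a single bond, and C9-O4 drops to a single bond as well.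

Before any calculation, a forecaster looked at these structures. The forecaster reasoned that the aldehyde would take electron density from the diene and that the barrier should depend on how readily the diene gives it up. It reasoned that a methyl group on C3 would raise the diene's donor orbital and steady the positive character it took to be building at C3 and C1, but it was mistaken about C3: with the aldehyde carbon bonding to C6, that character falls on C1 and C2. It thought a chlorine would pull electron density inductively and, on that same premise, leave C3 less able to carry positive charge. The forecaster expected the methyl diene to have the lower barrier, by a gap of the size a single swap of this kind should bring.

Unless something else is named, barriers are counted from the separated molecules and given in electronic energy, in the gas phase, at ωB97M-V/def2-TZVP//B3LYP-D3(BJ)/def2-SVP. The members are compared by their exo transition states, and the endo ones are left out. On the order of the two members, the blind forecast that the methyl member would have the lower barrier holds: the barrier in electronic energy above the separated molecules at ωB97M-V/def2-TZVP//B3LYP-D3(BJ)/def2-SVP in the gas phase for the methyl member, 20.0 kcal/mol, is lower than that for the chloro member, 21.3 kcal/mol. As for the size of the gap, the blind forecast of 1.5 kcal/mol for the gap by which the methyl member would lie below the other, both barriers taken in electronic energy above the separated molecules at ωB97M-V/def2-TZVP//B3LYP-D3(BJ)/def2-SVP in the gas phase, came out 0.2 kcal/mol too large, which counts as a hit. Read from the methyl member to the chloro member, the barrier in electronic energy above the separated molecules at ωB97M-V/def2-TZVP//B3LYP-D3(BJ)/def2-SVP in the gas phase of the chloro member lies 1.3 kcal/mol above that of the methyl member.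

Now look inside the two transition states. The group stands on C3, and C2 is its neighbour. The bond to ask about next is C2-O4, where C2-O4 at the transition state of the methyl member, 2.12 Å, is longer than that bond at the transition state of the chloro member, 2.08 Å. Then comes the other forming bond, C6-C9. The bond orders are of Wiberg's kind, in the IAO basis, at B3LYP-D3(BJ)/def2-SVP. For that bond and for the pair of forming bonds, the two members are about the same in the C6-C9 distance, the mean share of their change in bond order that the two forming bonds have made and the synchronicity, all at the transition state. Within the methyl member, at the transition state of the methyl member, C6-C9 is further along than C2-O4. Along the path, the transition state is central in both members.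

The step ends at the product, and there the reaction energy in electronic energy between the separate, relaxed molecules of the two sides at ωB97M-V/def2-TZVP//B3LYP-D3(BJ)/def2-SVP in the gas phase for the methyl member, -14.1 kcal/mol, and that for the chloro member, -13.4 kcal/mol, are about the same. Finally, at the geometry's own level, the barrier in electronic energy above the separated molecules at B3LYP-D3(BJ)/def2-SVP in the gas phase for the methyl member, 15.9 kcal/mol, is lower than that for the chloro member, 17.2 kcal/mol.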